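Let us put the step on the board: `c1csc(/[CH:6]=[CH:1]/[CH:7]=[CH2:9])c1.FC(F)[CH:2]=[O:8]>>FC(F)[C@H:2]1[CH2:9][CH:7]=[CH:1][C@H:6](c2cccs2)[O:8]1`. Two bonds form, C9-C2 and C6-O8. C9 is the methylene end of the diene, and C6 is the carbon that carries the thiophene ring. On the other molecule, C2 is the aldehyde carbon, bearing the difluoromethyl group, and O8 is its oxygen. The drawing also rewrites the bonds already there. C2-O8 drops to a single bond, C9-C7 drops to a single bond, and C1-C6 drops to a single bond, while C7-C1 rises to a double bond. The product is a six-membered ring of O8, C2, C9, C7, C1 and C6.

The step drawn here, read from left to right, is a hetero-Diels-Alder reaction of a diene with a heterodienophile.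

At the saddle point the reacting atoms form a ring of six atoms, and the arrangement is exo, with the difluoromethyl group as the reference. That saddle point and the minima on both sides are optimised at B3LYP-D3(BJ)/def2-SVP; every other level we bring in is a single point on those geometries.

So we have three questions on the board. How high does the saddle point stand above the two molecules? How much energy comes back once the ring is closed? And how far do those two numbers differ from one level to another?

Unless the sentence names something else, read every energy as electronic energy at B3LYP-D3(BJ)/def2-SVP in the gas phase and every barrier as measured from the separated molecules.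

For the climb to the saddle point, the calculation gives a barrier of 10.8 kcal/mol in electronic energy above the separated molecules at B3LYP-D3(BJ)/def2-SVP in the gas phase. Over the whole step, from the two molecules to the ring, we have a reaction energy of -28.2 kcal/mol in electronic energy between the separate, relaxed molecules of the two sides at B3LYP-D3(BJ)/def2-SVP in the gas phase.

What does PBE0-D3(BJ)/def2-SVP make of the saddle point? Here we find a barrier of 9.0 kcal/mol in electronic energy above the separated molecules at PBE0-D3(BJ)/def2-SVP//B3LYP-D3(BJ)/def2-SVP in the gas phase. From B3LYP-D3(BJ)/def2-SVP to PBE0-D3(BJ)/def2-SVP//B3LYP-D3(BJ)/def2-SVP the barrier, counted from the separated molecules, falls by 1.8 kcal/mol; both barriers are in electronic energy in the gas phase. For the whole step, this single point gives a reaction energy of -37.2 kcal/mol in electronic energy between the separate, relaxed molecules of the two sides at PBE0-D3(BJ)/def2-SVP//B3LYP-D3(BJ)/def2-SVP in the gas phase.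

And ωB97X-D/def2-SVP? On the board now goes a barrier of 14.4 kcal/mol in electronic energy above the separated molecules at ωB97X-D/def2-SVP//B3LYP-D3(BJ)/def2-SVP in the gas phase. From B3LYP-D3(BJ)/def2-SVP to ωB97X-D/def2-SVP//B3LYP-D3(BJ)/def2-SVP the barrier, counted from the separated molecules, rises by 3.6 kcal/mol; both barriers are in electronic energy in the gas phase. The ring at the end of the path comes with a reaction energy of -35.6 kcal/mol in electronic energy between the separate, relaxed molecules of the two sides at ωB97X-D/def2-SVP//B3LYP-D3(BJ)/def2-SVP in the gas phase.

That leaves M06-2X/6-31G(d). Its entry for the saddle point is a barrier of 13.3 kcal/mol in electronic energy above the separated molecules at M06-2X/6-31G(d)//B3LYP-D3(BJ)/def2-SVP in the gas phase. From B3LYP-D3(BJ)/def2-SVP to M06-2X/6-31G(d)//B3LYP-D3(BJ)/def2-SVP the barrier, counted from the separated molecules, rises by 2.5 kcal/mol; both barriers are in electronic energy in the gas phase. Its entry for the whole step is a reaction energy of -36.9 kcal/mol in electronic energy between the separate, relaxed molecules of the two sides at M06-2X/6-31G(d)//B3LYP-D3(BJ)/def2-SVP in the gas phase.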